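Q: Which bonds have to be made and broken in `CCC[C:6]#[N+:4][S-:8].CCS[CH:5]=[CH2:3]>>CCC[C:6]1=[N:4][S:8][CH2:3][C@@H:5]1SCC`, and how high is the barrier?

A: As drawn, from left to right, this step is a 1,3-dipolar cycloaddition of a nitrile sulfide to an alkene. Two bonds have to be made: C6-C5 and S8-C3. No bond has to be broken outright, but two bonds change their order. C6-N4 is a triple bond as drawn and ends as a double bond, and C5-C3 drops to a single bond.

Take the two molecules in turn. The nitrile sulfide `CCC[C:6]#[N+:4][S-:8]` has a reacting chain of three atoms: C6, N4 and S8. C6 bears a propyl group, and its other bonds all go to N4. N4 carries the formal positive charge and is bonded to S8, which carries the formal negative charge and has no other neighbour. C6 and S8 are the two ends of the chain, so each of them receives one new bond.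

The alkene `[CH2:3]=[CH:5]SCC` has no formal charges, and the two ends of its C5-C3 double bond differ. C5 bears one hydrogen and a sulfur atom that carries an ethyl group. C3 is a methylene end with two hydrogens and no other substituent. As drawn, C6 pairs with C5, the carbon with the sulfur substituent, and S8 pairs with the methylene end C3.

What is new in `CCC[C:6]1=[N:4][S:8][CH2:3][C@@H:5]1SCC` is a five-membered ring of C6, N4, S8, C3 and C5, with no formal charges left. C5 is now drawn as a stereocentre with one configuration.

Electronic energies in the gas phase, barriers from the separated molecules; both levels on geometries from B3LYP-D3(BJ)/def2-SVP. The barrier of this step: 3.4 kcal/mol at B3LYP-D3(BJ)/def2-SVP; 7.3 kcal/mol at B3LYP-D3(BJ)/def2-TZVP; the move, +3.9 kcal/mol. Over 462 steps of the class, computed alike, that change has a median of +3.0 kcal/mol; its middle eight tenths run from +2.2 kcal/mol to +4.2 kcal/mol: this step lies inside that span. What to allow for on a next step of this class computed alike: 1.2 kcal/mol around the barrier at B3LYP-D3(BJ)/def2-SVP with the class's median added, as in eight of ten or more of these steps. On this step itself 3.4 kcal/mol with the median added gives 6.4 kcal/mol, 0.9 kcal/mol from the 7.3 kcal/mol at B3LYP-D3(BJ)/def2-TZVP: within that allowance; taken as it is, the barrier at B3LYP-D3(BJ)/def2-SVP misses that at B3LYP-D3(BJ)/def2-TZVP by 3.9 kcal/mol; this step is itself among the 462 steps counted.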